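`[CH:2]#[N+:5][O-:3].C/[CH:6]=[N:1]/c1ccc([N+](=O)[O-])cc1`

How high is the barrier of this step, and by how much does that number shift from one level of theory to the next?

The reacting atoms C2, N5, O3, C6 and N1 form a ring of five atoms at the saddle point of `[CH:2]#[N+:5][O-:3].C/[CH:6]=[N:1]/c1ccc([N+](=O)[O-])cc1>>C[C@H:6]1[O:3][N:5]=[CH:2][N:1]1c1ccc([N+](=O)[O-])cc1`. As drawn, from left to right, this step is a 1,3-dipolar cycloaddition of a nitrile oxide to an imine. On the left, C2 carries one hydrogen and is joined to N5, which bears a formal positive charge, and N5 is joined to O3, which bears a formal negative charge. In the partner, C6 carries a methyl group and one hydrogen and is drawn double-bonded to N1, and N1 carries the benzene ring with the nitro group. Two bonds form: C2-N1 and O3-C6. C2-N5 is drawn triple on the left and double on the right, and N1-C6 drops to a single bond.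

The saddle point and the minima on both sides were optimised at B3LYP-D3(BJ)/def2-SVP in the gas phase; every other level below is a single point on those structures. How high does the barrier stand at the level of the geometry itself? What do the other levels give for it and for the reaction energy, and how large is each shift against the level of the geometry?

What follows is electronic energy at B3LYP-D3(BJ)/def2-SVP in the gas phase, with each barrier counted from the separated molecules, wherever nothing else is named. The climb to the saddle point comes out as a barrier of 8.9 kcal/mol at B3LYP-D3(BJ)/def2-SVP in the gas phase, in electronic energy, above the separated molecules. The whole step comes with a reaction energy of -41.3 kcal/mol at B3LYP-D3(BJ)/def2-SVP in the gas phase, in electronic energy, between the separate, relaxed molecules of the two sides.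

Now the single points, taken one functional after another. The first of the three carries a barrier of 13.8 kcal/mol at B3LYP/6-31G(d)//B3LYP-D3(BJ)/def2-SVP in the gas phase, in electronic energy, above the separated molecules. In electronic energy in the gas phase, the change from B3LYP-D3(BJ)/def2-SVP to B3LYP/6-31G(d)//B3LYP-D3(BJ)/def2-SVP raises the barrier, counted from the separated molecules, by 4.9 kcal/mol. Its figure for the whole step is a reaction energy of -37.6 kcal/mol at B3LYP/6-31G(d)//B3LYP-D3(BJ)/def2-SVP in the gas phase, in electronic energy, between the separate, relaxed molecules of the two sides.

The second single point uses another functional and another basis set. On these structures it has a barrier of 12.4 kcal/mol at M06-2X/6-311+G(d,p)//B3LYP-D3(BJ)/def2-SVP in the gas phase, in electronic energy, above the separated molecules. In electronic energy in the gas phase, the change from B3LYP-D3(BJ)/def2-SVP to M06-2X/6-311+G(d,p)//B3LYP-D3(BJ)/def2-SVP raises the barrier, counted from the separated molecules, by 3.5 kcal/mol. For the whole step it has a reaction energy of -44.4 kcal/mol at M06-2X/6-311+G(d,p)//B3LYP-D3(BJ)/def2-SVP in the gas phase, in electronic energy, between the separate, relaxed molecules of the two sides.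

The third single point again brings a functional and a basis set of its own. Here the step shows a barrier of 12.4 kcal/mol at ωB97M-V/def2-TZVP//B3LYP-D3(BJ)/def2-SVP in the gas phase, in electronic energy, above the separated molecules. In electronic energy in the gas phase, the change from B3LYP-D3(BJ)/def2-SVP to ωB97M-V/def2-TZVP//B3LYP-D3(BJ)/def2-SVP raises the barrier, counted from the separated molecules, by 3.5 kcal/mol. Its figure for the whole step is a reaction energy of -44.3 kcal/mol at ωB97M-V/def2-TZVP//B3LYP-D3(BJ)/def2-SVP in the gas phase, in electronic energy, between the separate, relaxed molecules of the two sides.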